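Question: how high is the barrier of the step `C[C:6]#[CH:3].COc1ccc([S:1][OH:8])cc1>>COc1ccc([S@@:1]([C:6](C)=[CH2:3])=[O:8])cc1`, and which number does the word "barrier" stand for?

On the left, C6 carries a methyl group and C3 carries a hydrogen, and these two carbons share a triple bond. S1 is bonded to a benzene ring that bears a methoxy group para to the sulfur, and also to O8, which bears H8. On the right, S1 is bonded to C6 and to O8, and the former H8 stands on C3. Two bonds form, C3-H8 and C6-S1, and one breaks, O8-H8. C3-C6 is drawn triple on the left and double on the right, and S1-O8 is drawn single on the left and double on the right.

As drawn, from left to right, this step is a syn addition of a sulfenic acid to an alkyne over five centres, giving the vinyl sulfoxide.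

Three questions are open. How high does the saddle point of this step lie? What becomes of that height when the kind of energy changes? And what becomes of it when the level changes on the same geometries?

The level is ωB97M-V/def2-TZVP//B3LYP-D3(BJ)/def2-SVP in the gas phase and the energies are given in electronic energy, unless something else is named; a barrier is counted from the separated molecules. In the calculation, the step has a barrier of 12.7 kcal/mol above the separated molecules, in electronic energy at ωB97M-V/def2-TZVP//B3LYP-D3(BJ)/def2-SVP in the gas phase.

Now the kinds of energy, one by one. Zero-point energy is the vibrational energy that a molecule keeps even at absolute zero. With zero-point energy included, the computed step has a barrier of 11.2 kcal/mol above the separated molecules, in electronic energy with zero-point energy at ωB97M-V/def2-TZVP//B3LYP-D3(BJ)/def2-SVP in the gas phase. Enthalpy comes next, with a barrier of 10.4 kcal/mol above the separated molecules, in enthalpy at ωB97M-V/def2-TZVP//B3LYP-D3(BJ)/def2-SVP in the gas phase. Free energy follows, and there the step has a barrier of 22.7 kcal/mol above the separated molecules, in free energy (harmonic, 1 atm) at ωB97M-V/def2-TZVP//B3LYP-D3(BJ)/def2-SVP in the gas phase. The treatment of the low modes is the next choice, and it yields a barrier of 23.2 kcal/mol above the separated molecules, in free energy (low modes after Grimme, 1 atm) at ωB97M-V/def2-TZVP//B3LYP-D3(BJ)/def2-SVP in the gas phase. The standard state is the last choice: the harmonic treatment yields a barrier of 20.9 kcal/mol above the separated molecules, in free energy (harmonic, 1 M) at ωB97M-V/def2-TZVP//B3LYP-D3(BJ)/def2-SVP in the gas phase, and the low-mode treatment yields a barrier of 21.3 kcal/mol above the separated molecules, in free energy (low modes after Grimme, 1 M) at ωB97M-V/def2-TZVP//B3LYP-D3(BJ)/def2-SVP in the gas phase.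

The second variable is the level, with the structures held as they are. What does each level assign to this one saddle point? On the geometries optimised at B3LYP-D3(BJ)/def2-SVP, the saddle point's and those of the minima on both sides, the barrier in electronic energy above the separated molecules in the gas phase comes to 6.6 kcal/mol at B3LYP-D3(BJ)/def2-SVP, 12.8 kcal/mol at B3LYP/6-31G(d), 8.0 kcal/mol at B3LYP-D3(BJ)/def2-TZVP, 13.6 kcal/mol at M06-2X/def2-TZVP and 12.7 kcal/mol at ωB97M-V/def2-TZVP.

The reference for the next comparison is the level that produced the geometries. Starting from that reference, in electronic energy in the gas phase, the change from B3LYP-D3(BJ)/def2-SVP to B3LYP-D3(BJ)/def2-TZVP//B3LYP-D3(BJ)/def2-SVP raises the barrier, counted from the separated molecules, by 1.4 kcal/mol. From the same reference, in electronic energy in the gas phase, the change from B3LYP-D3(BJ)/def2-SVP to B3LYP/6-31G(d)//B3LYP-D3(BJ)/def2-SVP raises the barrier, counted from the separated molecules, by 6.2 kcal/mol. The third comparison completes the set: in electronic energy in the gas phase, the change from B3LYP-D3(BJ)/def2-SVP to M06-2X/def2-TZVP//B3LYP-D3(BJ)/def2-SVP raises the barrier, counted from the separated molecules, by 7.0 kcal/mol.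

Where does the step lead? The step has a reaction energy between the minima at the two ends of the path, in electronic energy at B3LYP-D3(BJ)/def2-SVP in the gas phase that comes to -15.7 kcal/mol. It also has a reaction energy between the minima at the two ends of the path, in electronic energy at ωB97M-V/def2-TZVP//B3LYP-D3(BJ)/def2-SVP in the gas phase that comes to -22.5 kcal/mol.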